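Study notes, one step, forecast against calculation. The forecaster could see the structures, the two bonds that change, the level, the medium and what was asked, and it could see no number of the calculation.

The reaction as drawn: `Cc1c(Cn2cc(c3[c:1](nc(N)nc23)[Cl:6])-c2ccccc2)ncc(C)c1OC.c1n[n-:7]cc1>>c1c[n:7](-[c:1]2c3c(n(Cc4c(c(c(cn4)C)OC)C)cc3-c3ccccc3)nc(N)n2)nc1.[Cl-:6]`. The step is an attack of an anionic nucleophile at an aromatic carbon that carries a halogen. C1 bears Cl6 and belongs to a six-membered ring with two nitrogens. That ring is fused to a five-membered ring, and the amino group sits on the carbon between the two ring nitrogens. The five-membered ring carries a phenyl group, and its nitrogen carries a methylene link to a substituted pyridine ring. The pyrazolide is a five-membered ring with two adjacent nitrogens and a formal negative charge on N7. C1-N7 forms and C1-Cl6 breaks.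

The forecaster reasoned that the amino group and the fused ring nitrogen would push electron density into the ring around C1. It thought that this should raise the barrier. The forecaster expected the negative charge at the saddle point to spread over the ring nitrogens and the departing chlorine, and that should lower the barrier. The forecaster concluded that these effects fixed a figure for the barrier.

For the geometry, the forecaster expected chloride to be a good leaving group and the step to be clearly exothermic. It pictured a single transition state with bond formation moderately early. It expected C1-N7 to be well formed there but clearly longer than a finished bond. It also expected C1-Cl6 to be stretched beyond its normal length, since a single transition state should demand real departure of chloride.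

Now the calculation. The origin of both geometries and energies is the neural network potential OrbMol v2. The measure is gas-phase electronic energy, from the complex of both partners.

The climb comes out as a barrier that comes to 8.5 kcal/mol. The blind forecast of 17.0 kcal/mol for the barrier turned out 8.5 kcal/mol too high. The energy balance of the step is a reaction energy that comes to -27.0 kcal/mol from start to end of the path, with the products together as one complex. One conformer and arrangement of the partners was followed, and a lower one may exist.

Next, the electrons and the bonds. The charges and the Wiberg bond orders were taken from GFN2-xTB. The pyrazolide has given up electron density at the saddle point, and the substrate has taken up electron density at the transition state.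

On to C1-N7. The product side has C1-N7 of length 1.41 Å at the path's product end. The saddle point carries a C1-N7 bond order of 0.38 at the saddle point and C1-N7 at 2.00 Å at the saddle. The forecast of 1.90 Å for C1-N7 lay 0.10 Å too short.

The other bond, C1-Cl6, shows C1-Cl6 measuring 1.73 Å at the path's start. Its picture at the transition state has a C1-Cl6 bond order of 0.88 in the transition structure and C1-Cl6 at 1.79 Å at the transition state. The guess of 1.97 Å for C1-Cl6 came out 0.18 Å too long. The potential was fitted to ωB97M-V in def2-TZVPD. A fit to DFT on related steps lowered the energy of the saddle point by three tenths of a kcal/mol.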